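Question: how does the ring of `CC1=NC(=O)C(C)N=C1` open to `C/C=N\C=C(\C)N=C=O`, where on the path does the transition state lie, and how high is the barrier?

Start from the labelled reactant, `C[C:5]1=[N:1][C:6](=O)[CH:3](C)[N:4]=[CH:9]1`. It is a ring of six atoms. C3 carries a hydrogen and a methyl group and sits between the carbonyl carbon C6 and the imine nitrogen N4. C6 bears the oxygen and is joined to N1. C5 bears the second methyl group, and C9 carries one hydrogen. In the product, `C/[C:5]([N:1]=[C:6]=O)=[CH:9]/[N:4]=[CH:3]\C`, the chain is open. One bond of the ring is cut: C3-C6 breaks. The other ring bonds shift as drawn. C3-N4 rises to a double bond, C9-N4 drops to a single bond, C5-C9 rises to a double bond, C5-N1 drops to a single bond, and C6-N1 rises to a double bond, which leaves an isocyanate group on C5 and an imine at the other end of the chain. No hydrogen moves, and the reacting atoms form a ring of six atoms at the transition state.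

What would one say from the structures alone? The forecaster reasoned that the cleavage of one sigma bond with a cyclic shift of the double bonds should run as a single continuous event, with no hidden intermediate. The forecaster thought that the open chain would lie above the well-bonded ring, and it reasoned that the transition state should therefore look like the product. The forecaster argued that cutting a ring single bond next to a carbonyl group would need a real push, and that the conjugation given up on leaving the ring should add to the cost.

Now follow the path, with two conventions set down: barriers are counted from the minimum at the reactant end of the path; unless something else is named they are given in electronic energy, in the gas phase, at B3LYP-D3(BJ)/def2-SVP, and bond orders are Wiberg bond orders in the IAO basis. The bond to watch throughout is the one between the methyl-bearing carbon and the carbonyl carbon. Near the reactant end, at 7% of the stretch of the path in which the bonds change the electronic energy at B3LYP-D3(BJ)/def2-SVP in the gas phase is 12.0 kcal/mol above the minimum at the reactant end of the path, with C3-C6 at 1.65 Å (bond order 0.86). The next thing to locate is the top of the path: the transition state lies at 47% of the stretch of the path in which the bonds change. The climb to it comes out as a barrier of 30.2 kcal/mol in electronic energy above the minimum at the reactant end of the path at B3LYP-D3(BJ)/def2-SVP in the gas phase. Single-point energies on the same geometries yield a barrier of 37.6 kcal/mol in electronic energy above the minimum at the reactant end of the path at ωB97M-V/def2-TZVP//B3LYP-D3(BJ)/def2-SVP in the gas phase. Beyond the top, look again at the same pair of carbons on the product side: at 77% of the stretch of the path in which the bonds change the electronic energy at B3LYP-D3(BJ)/def2-SVP in the gas phase is 20.5 kcal/mol above the minimum at the reactant end of the path, with C3-C6 at 2.24 Å (bond order 0.13).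

That leaves the comparison with the reasoning from structure. On the height of the climb, the blind forecast of 36.0 kcal/mol for the barrier in electronic energy above the minimum at the reactant end of the path at B3LYP-D3(BJ)/def2-SVP in the gas phase came out 5.8 kcal/mol too high. As to where the top sits, the blind forecast that the transition state would be late does not hold: judged by how far the bond changes have come, the transition state is central. The forecast that the path would run in one stage holds: the path runs in one stage.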